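Look at what is drawn: `COC/[CH:9]=[CH:6]/[CH:3]=[CH2:4].FC[CH:2]=[O:5]>>COC[C@H:9]1[CH:6]=[CH:3][CH2:4][O:5][C@@H:2]1CF`. What sits on the reacting atoms? C9, at one end of the diene, carries a methoxymethyl group, and C4 at the other end is a methylene end. C2 is the carbonyl carbon and carries a fluoromethyl group, and O5 is its oxygen. Which bonds must change? C9-C2 and C4-O5 form, so a ring of six atoms closes. C6-C3 rises to a double bond, while C9-C6, C3-C4 and C2-O5 each drop to a single bond. As drawn, from left to right, this step is a hetero-Diels-Alder reaction of a diene with a heterodienophile.

How high should the barrier be? The forecaster reasoned that a carbonyl group would be a much poorer partner than an activated alkene. The fluoromethyl group should help only somewhat, and the methoxymethyl group should donate only weakly. It reasoned that the substituted C9 would add some cost at the forming C9-C2 bond. All of this should make the climb a costly one. And the end of the path? The step should be downhill, but the strong carbonyl pi bond and the lost conjugation of the diene should limit the gain.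

For everything that comes next, the level is ωB97M-V/def2-TZVP//B3LYP-D3(BJ)/def2-SVP in the gas phase, the energies are given in electronic energy and a barrier is counted from the separated molecules, unless something else is named. So how high is the saddle point? The calculation gives a barrier of 25.0 kcal/mol in electronic energy above the separated molecules at ωB97M-V/def2-TZVP//B3LYP-D3(BJ)/def2-SVP in the gas phase. The blind forecast of 29.0 kcal/mol for the barrier in electronic energy above the separated molecules at ωB97M-V/def2-TZVP//B3LYP-D3(BJ)/def2-SVP in the gas phase turned out 4.0 kcal/mol too high.

Now keep that saddle point and change the kind of energy. Bring in zero-point energy and you get a barrier of 27.7 kcal/mol in electronic energy with zero-point energy above the separated molecules at ωB97M-V/def2-TZVP//B3LYP-D3(BJ)/def2-SVP in the gas phase. What about enthalpy? There you find a barrier of 26.5 kcal/mol in enthalpy above the separated molecules at ωB97M-V/def2-TZVP//B3LYP-D3(BJ)/def2-SVP in the gas phase. Turn to free energy and you meet a barrier of 41.3 kcal/mol in free energy (harmonic, 1 atm) above the separated molecules at ωB97M-V/def2-TZVP//B3LYP-D3(BJ)/def2-SVP in the gas phase. Change the treatment of the low modes and you have a barrier of 41.7 kcal/mol in free energy (low modes after Grimme, 1 atm) above the separated molecules at ωB97M-V/def2-TZVP//B3LYP-D3(BJ)/def2-SVP in the gas phase. What is a standard state? It fixes the reference concentration or pressure at which each molecule is counted in a free energy, and for dissolved species that reference is a concentration. Change it, and the harmonic treatment gives a barrier of 39.4 kcal/mol in free energy (harmonic, 1 M) above the separated molecules at ωB97M-V/def2-TZVP//B3LYP-D3(BJ)/def2-SVP in the gas phase. The treatment of the low modes then gives a barrier of 39.8 kcal/mol in free energy (low modes after Grimme, 1 M) above the separated molecules at ωB97M-V/def2-TZVP//B3LYP-D3(BJ)/def2-SVP in the gas phase.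

Now go back to electronic energy and change the method. One set of structures, the saddle point and the minima on both sides as optimised at B3LYP-D3(BJ)/def2-SVP, gives a barrier in electronic energy above the separated molecules in the gas phase of 17.7 kcal/mol at B3LYP-D3(BJ)/def2-SVP, 23.1 kcal/mol at B3LYP-D3(BJ)/def2-TZVP, 25.0 kcal/mol at ωB97X-D/6-311+G(d,p), 22.0 kcal/mol at ωB97X-D/def2-SVP and 25.0 kcal/mol at ωB97M-V/def2-TZVP. How far does each one move? With B3LYP-D3(BJ)/def2-SVP as the reference, B3LYP-D3(BJ)/def2-TZVP//B3LYP-D3(BJ)/def2-SVP gives a barrier, counted from the separated molecules, that is 5.4 kcal/mol higher, in electronic energy in the gas phase. Next, with B3LYP-D3(BJ)/def2-SVP as the reference, ωB97X-D/def2-SVP//B3LYP-D3(BJ)/def2-SVP gives a barrier, counted from the separated molecules, that is 4.3 kcal/mol higher, in electronic energy in the gas phase. Finally, with B3LYP-D3(BJ)/def2-SVP as the reference, ωB97X-D/6-311+G(d,p)//B3LYP-D3(BJ)/def2-SVP gives a barrier, counted from the separated molecules, that is 7.3 kcal/mol higher, in electronic energy in the gas phase.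

Where does the step lead? The path ends with a -25.5 kcal/mol reaction energy in electronic energy between the minima at the two ends of the path at ωB97M-V/def2-TZVP//B3LYP-D3(BJ)/def2-SVP in the gas phase. The geometry's own level has a -23.7 kcal/mol reaction energy in electronic energy between the minima at the two ends of the path at B3LYP-D3(BJ)/def2-SVP in the gas phase. The separated species give a -28.8 kcal/mol reaction energy in electronic energy between the separate, relaxed molecules of the two sides at ωB97M-V/def2-TZVP//B3LYP-D3(BJ)/def2-SVP in the gas phase. The blind forecast of -18.0 kcal/mol for the reaction energy in electronic energy between the separate, relaxed molecules of the two sides at ωB97M-V/def2-TZVP//B3LYP-D3(BJ)/def2-SVP in the gas phase turned out 10.8 kcal/mol too high. The path computed for this step runs through the exo saddle point, though the endo one is lower in energy.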